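`O=c1o[cH:9][cH:2][cH:3][c:1]1C(F)(F)F.FC(F)[C:4]#[CH:8]>>O=C1O[C@H:9]2[CH:2]=[CH:3][C@:1]1(C(F)(F)F)[C:4](C(F)F)=[CH:8]2`

`O=c1o[cH:9][cH:2][cH:3][c:1]1C(F)(F)F.FC(F)(F)[C:4]#[CH:8]>>O=C1O[C@@H:9]2[CH:2]=[CH:3][C@@:1]1(C(F)(F)F)[C:4](C(F)(F)F)=[CH:8]2`

The two reactions drawn here belong to one class: read from left to right, each is a Diels-Alder reaction of a 2-pyrone with an alkyne.

The single change between the two structures lies on C4 of the alkyne: the difluoromethyl member carries a difluoromethyl group there, the trifluoromethyl member a trifluoromethyl group, and one hydrogen of the first group stands replaced by fluorine in the second. C4 is itself a reacting atom, so the changed group sits directly on an atom that takes up a new bond. The other alkyne carbon, C8, bears a hydrogen. The second reactant is the same molecule in both members, an unsaturated six-membered lactone. Its diene runs through C1, C3, C2 and C9: C9 carries a hydrogen and is bonded to the ring oxygen, and C1 carries a trifluoromethyl group and is bonded to the lactone carbonyl carbon. In each reaction two bonds form, C1-C4 and C9-C8, and no bond breaks as drawn. Within the former pyrone ring, C3-C2 rises to a double bond, while C1-C3 and C2-C9 drop to a single bond. C4-C8 is a triple bond in the alkyne and a double bond in the product. The products are bridged bicyclic lactones, with C1 and C9 as bridgeheads joined by three bridges: the C3-C2 unit, the C4-C8 unit and the lactone unit.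

Every barrier below is an electronic energy at B3LYP-D3(BJ)/def2-SVP; both members' barriers are counted from the separated molecules; two barriers that lie 1.0 kcal/mol or less apart count as too close to call; the energies in both media rest on the geometries optimised in the gas phase.

For the difluoromethyl member the barrier in the gas phase is 17.3 kcal/mol, for the trifluoromethyl member it is 19.2 kcal/mol; between the two lies a gap of 1.9 kcal/mol, the difluoromethyl member being the lower.

The barriers in a conductor-like polarizable continuum model of acetonitrile are 18.5 kcal/mol for the difluoromethyl member and 19.0 kcal/mol for the trifluoromethyl member: 0.5 kcal/mol apart, and so too close to call.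

The change from the gas phase to the conductor-like model of acetonitrile moves the difluoromethyl member's barrier by +1.2 kcal/mol and the trifluoromethyl member's by -0.2 kcal/mol; with its sign, as the trifluoromethyl member's barrier less the difluoromethyl member's, the gap reads +1.9 kcal/mol and then +0.5 kcal/mol: a move of 1.4 kcal/mol.

With 550 pairs of 320 reactions of this class counted, a single barrier moves by a median of 1.2 kcal/mol, the gap of a pair by a median of 0.5 kcal/mol, signs left aside; eight of ten gaps stay within 0.9 kcal/mol; the order that is called in the gas phase, in 355 pairs, stands in the conductor-like model of acetonitrile in 319, is turned round in none and is too close to call in 36; this pair is among those counted.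

Should a further pair of this class come up, the gap in the gas phase carries over to the conductor-like model of acetonitrile as it is, within 0.9 kcal/mol in eight cases of ten; against a gap's 0.5 kcal/mol, a barrier's own median move is 1.2 kcal/mol: twice as much or more; these numbers leave aside how near the continuum model comes to the truth.

For this pair the gap's move is 1.4 kcal/mol: beyond the 0.9 kcal/mol that covers eight cases of ten; and the order that is called in the gas phase cannot be called in the conductor-like model of acetonitrile.

How often such an estimate holds was counted on some computed cases of the class; for further cases it may hold less often.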